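`[CH:3]#[N+:7][NH-:5].CC(=O)O[CH:4]=[CH2:6]`

What has to be made and broken at C3-C4, N5-C6, C3-N7 and C4-C6 in `[CH:3]#[N+:7][NH-:5].CC(=O)O[CH:4]=[CH2:6]>>CC(=O)O[C@@H:4]1[CH:3]=[N:7][NH:5][CH2:6]1`, and how high is the barrier of this step?

The step drawn here, read from left to right, is a 1,3-dipolar cycloaddition of a nitrile imine to an alkene.

Let us take the bonds one at a time. Two bonds have to be made: C3-C4 and N5-C6. No bond breaks as drawn. C3-N7 drops from a triple bond to a double bond, and C4-C6 drops to a single bond. N7-N5 is drawn as a single bond on both sides of the arrow.

Now the two molecules. The nitrile imine `[CH:3]#[N+:7][NH-:5]` is a chain of three heavy atoms: C3, N7 and N5. C3 is a terminal carbon that bears one hydrogen and is joined to N7 by the triple bond. N7 bears no hydrogen and carries a formal positive charge. N5 stands at the other end, bears one hydrogen and carries a formal negative charge. The nitrile imine has no further substituent at either end.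

The alkene `[CH2:6]=[CH:4]OC(C)=O` has its double bond between C4 and C6. C6 is a methylene end with two hydrogens. C4 bears one hydrogen and the single-bonded oxygen of an acetate ester group, and the carbonyl and methyl of that group stand outside the reacting atoms.

As drawn, C3 pairs with C4, the carbon that holds the ester oxygen, and N5 pairs with the methylene end C6. At the saddle point the reacting atoms C3, N7, N5, C6 and C4 form a ring of five atoms.

The product `CC(=O)O[C@@H:4]1[CH:3]=[N:7][NH:5][CH2:6]1` holds a new five-membered ring of three carbons and two nitrogens. The formal charges on N7 and N5 are gone, and C4 is now a ring carbon that bears the ester oxygen.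

In this class two molecules meet at the saddle point; level, geometries and harmonic frequencies: B3LYP-D3(BJ)/def2-SVP, gas phase; both barriers count from the separated molecules.

Zero-point energy is what a molecule's vibrations keep at absolute zero; a barrier takes in its change from starting point to saddle point.

The barrier goes from 6.7 kcal/mol in electronic energy to 8.3 kcal/mol with zero-point energy: by +1.6 kcal/mol.

In the 176 reactions counted for this class the median correction is +1.4 kcal/mol, four in five from +0.8 kcal/mol to +1.6 kcal/mol.

A margin of 0.6 kcal/mol around the electronic barrier plus 1.4 kcal/mol took in at least four in five of these reactions: keep it for a further reaction.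

This reaction's own sum, 8.1 kcal/mol, misses the computed 8.3 kcal/mol by 0.2 kcal/mol: inside the margin.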